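The forecaster had the drawn structures in front of it and the list of bonds that change. It could read which atoms are bonded and which groups sit where. No number of the calculation lay before it, neither an energy nor a distance, so how high the path climbs and how long any bond becomes on the way stayed hidden. The step as drawn runs `C[C:5](=[CH2:1])[CH2:9][S@:2](C)=[N:8]C(=O)c1cccc(Cl)c1>>C[C:5]([CH2:1][N:8](C(=O)c1cccc(Cl)c1)[S:2]C)=[CH2:9]`.

On the left side, C9 is a methylene carbon joined to S2, and S2 carries a methyl group and a double bond to N8. The nitrogen bears an acyl group, a benzoyl unit with a chlorine on the ring. C5 carries a methyl group and is joined to C9 and to the terminal methylene carbon C1, with the double bond drawn to C1. On the right side, N8 holds C1, the acyl group and S2, and S2 keeps its methyl group. C1-N8 forms, C9-S2 breaks, C5-C9 rises to a double bond, and C1-C5 and S2-N8 each drop to a single bond.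

The step drawn here, read from left to right, is a [2,3] rearrangement of an allyl sulfilimine to an N-allyl sulfenamide.

How high should the barrier be? The forecaster reasoned that rearrangements of this kind would run around room temperature and guessed its barrier from that. It argued that the acyl group would draw the nitrogen lone pair into the carbonyl. That pull should make N8 a weaker nucleophile and raise the barrier.

What should the transition state look like? The forecaster reasoned that an exothermic step with long-range bonding changes would pass through an early transition state. It expected C9-S2 to be stretched only moderately beyond its normal length. It expected C1-N8 to be still long at that point.

How high is the climb in the calculation? Unless something else is named, barriers are counted from the reactant at its lowest located minimum and given in electronic energy, in the gas phase, at ωB97M-V/def2-TZVP//B3LYP-D3(BJ)/def2-SVP. The calculation arrives at a 27.2 kcal/mol barrier in electronic energy above the reactant at its lowest located minimum at ωB97M-V/def2-TZVP//B3LYP-D3(BJ)/def2-SVP in the gas phase. The blind forecast of 18.0 kcal/mol for the barrier in electronic energy above the reactant at its lowest located minimum at ωB97M-V/def2-TZVP//B3LYP-D3(BJ)/def2-SVP in the gas phase proved 9.2 kcal/mol too low. Across the step as drawn, the computed energies come to a reaction energy that comes to -16.7 kcal/mol in electronic energy between the reactant and the product, each at its lowest located minimum at ωB97M-V/def2-TZVP//B3LYP-D3(BJ)/def2-SVP in the gas phase.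

How far apart do the reacting atoms stand at the saddle point? The bond that breaks is the first question here. The calculation places C9-S2 at 1.89 Å at the reactant end of the path and C9-S2 at 2.50 Å at the transition state. The forecast of 2.32 Å for C9-S2 proved 0.18 Å too short. The bond that forms is the next question. The optimised structures have C1-N8 at 1.47 Å at the product end of the path and C1-N8 at 2.32 Å at the transition state. The forecast of 2.28 Å for C1-N8 proved 0.04 Å too short, which counts as a hit.

What happens meanwhile to the allyl unit and to the sulfur-nitrogen unit? Bond orders are Wiberg bond orders in the IAO basis and charges are IAO charges, at B3LYP-D3(BJ)/def2-SVP. The allyl unit carries a C5-C9 bond order of 1.43 at the transition state and a C1-C5 bond order of 1.49. The sulfur atom passes from 0.85 e on S2 at the reactant end of the path to 0.54 e on S2 at the transition state. Its nitrogen partner passes from -0.67 e on N8 at the reactant end of the path to -0.54 e on N8 at the transition state.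

Where on the path does the transition state stand? Along the path the bonds change in one stage. Along the path C9-S2 changes before C1-N8. The two bonds drawn as forming and breaking carry a C1-N8 bond order of 0.26 at the transition state and a C9-S2 bond order of 0.34. C1-N8 stands at 26% of its change in bond order, and C9-S2 stands at 59% of its change in bond order. The two forming and breaking bonds have made 43% of their change in bond order on average. The blind forecast that the transition state would be early does not hold: this is a central transition state.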